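I take the step as drawn: `C1=C[C@H]([N:3](CC(=O)NC2=NCCN2)[C@@H]1C)C.CNC(=O)[CH2:5][Cl:7]>>[C@@H]1(C)C=C[C@H]([N+:3]1(CC(NC1=NCCN1)=O)[CH2:5]C(=O)NC)C.[Cl-:7]`. N3 is the ring nitrogen of a five-membered ring. Its two ring neighbours each carry a methyl group, and the ring holds one carbon-carbon double bond. Its third substituent is a methylene arm attached to a carbonyl group. C5 is a methylene carbon too. It carries Cl7 and the carbonyl of a methylamide group. Both reactants are neutral as drawn. On the right, N3 bears a positive charge and Cl7 stands alone as chloride. One bond has to form: N3-C5. One bond has to break: C5-Cl7. The step is a substitution of halide by a tertiary amine.

I commit to that reading. What would these structures lead a forecaster to expect? The forecaster reasoned that making a cation and an anion from two neutral molecules would be costly. It thought C5-Cl7 should be well stretched at the transition state. The forecaster expected the carbonyl next to C5 to lower the barrier. The forecaster argued that the groups around N3 would hinder the approach to C5 and keep N3-C5 somewhat long. It expected the bringing together of two molecules to add a further free-energy cost.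

Now I look at the saddle point. The saddle point shows 2.07 Å for N3-C5 and 2.33 Å for C5-Cl7 in the transition state. I set the two sides beside it: C5-Cl7 at 1.78 Å at the reactant end of the path, and N3-C5 at 1.52 Å at the product end of the path. For the forming bond, the blind guess of 2.05 Å for N3-C5 at the saddle point proved 0.02 Å too short. The guess of 2.32 Å for C5-Cl7 turned out 0.01 Å too short.

Next, the bond orders. GFN2-xTB yielded both the charges and the Wiberg bond orders. On those terms I read an N3-C5 bond order of 0.37 in the transition structure, beside a C5-Cl7 bond order of 0.49. Which partner gives electrons? The substrate has given up charge at the saddle point, and the chloroacetamide has taken up charge at the transition state.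

One question remains for me: how high is the step? The scale is gas-phase free energy (low modes after Grimme, 1 atm and 298 K), from the separated molecules, if nothing else is said. A neural network potential named OrbMol v2 supplied structures and energies. The computation yields a barrier of 37.3 kcal/mol. The blind guess of 30.0 kcal/mol for the barrier ended up 7.3 kcal/mol too low. The barrier belongs to a single initial conformer. The potential was trained to match ωB97M-V/def2-TZVPD.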